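How high is the barrier of this step, and what should I allow for on a next one of its kind?

Let us begin with the groups on the reacting atoms, as the reaction draws them: `COC(OC)/[N:2]=[C:4](\C)[O:9][C:5](C)=O>>COC(OC)[N:2]([C:4](C)=[O:9])[C:5](C)=O`. As drawn, from left to right, this step is a Mumm rearrangement. One molecule goes in and one comes out, with the same atoms on both sides, so the whole account lies in how four atoms are connected: N2, C4, O9 and C5.

Take the reactant, `COC(/[N:2]=[C:4](\C)[O:9][C:5](C)=O)OC`, atom by atom. N2 carries no hydrogen. Its one single bond runs to a carbon that bears two methoxy groups and a hydrogen, and that carbon stands next to the reacting atoms without being one of them. N2 is joined to C4 by a double bond. C4 bears a methyl group and O9. O9 stands between two carbons, C4 and C5. C5 is the carbon of an acetyl group, with a methyl group and a carbonyl oxygen of its own.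

Now the bonds. At C5 the partner changes: N2-C5 forms and O9-C5 breaks. At C4 the bonds keep their partners and change their order: C4-O9 rises to a double bond, and C4-N2 drops to a single bond.

What is new in the product, `COC(OC)[N:2]([C:4](C)=[O:9])[C:5](C)=O`, is the bond N2-C5 and the carbonyl group C4-O9. N2 now bears three carbons: the carbon with the two methoxy groups, C4 and C5. O9 is now a carbonyl oxygen on C4, and both acetyl groups stand on N2.

Barriers from the reactant at its lowest located minimum, in electronic energy, in the gas phase, on geometries optimised at B3LYP-D3(BJ)/def2-SVP. Between B3LYP-D3(BJ)/def2-SVP and B3LYP-D3(BJ)/def2-TZVP this step's barrier moves by -0.4 kcal/mol: from 15.7 kcal/mol to 15.3 kcal/mol. Over 52 steps of the class, computed alike, that change has a median of 0.0 kcal/mol; its middle eight tenths run from -0.5 kcal/mol to +0.5 kcal/mol: this step lies inside that span. A small median move, 0.0 kcal/mol: what counts on a next step of this class computed alike is the allowance, 0.5 kcal/mol around the barrier at B3LYP-D3(BJ)/def2-SVP with the median added: it held in eight of ten or more of these steps. On this step itself 15.7 kcal/mol with the median added gives 15.7 kcal/mol, 0.4 kcal/mol from the 15.3 kcal/mol at B3LYP-D3(BJ)/def2-TZVP: within that allowance; taken as it is, the barrier at B3LYP-D3(BJ)/def2-SVP misses that at B3LYP-D3(BJ)/def2-TZVP by 0.4 kcal/mol; this step is one of the 52 steps counted.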